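How high is the wall between this open chain and its ring? The step in question is `FC(F)(F)[C:4](=[CH2:6])[CH-:9][N+:1]#[C:3]C1CCC1>>FC(F)(F)[C:4]1=[CH:9][N:1]=[C:3](C2CCC2)[CH2:6]1`. The step drawn here, read from left to right, is a 1,5-electrocyclisation of a C-vinyl nitrile ylide.

Start with the left side. C9 carries the formal negative charge and N1 the formal positive one, and N1 is triple-bonded to C3, which bears a cyclobutyl group. C9 is joined to C4, which holds a trifluoromethyl group and the methylene end C6. The product has a five-membered ring. C3-C6 forms and closes it. C4-C6 drops to a single bond, C9-C4 rises to a double bond, and C3-N1 goes from triple to double as drawn.

Which end of the new bond holds the negative charge as the two carbons meet? And how much of that bond exists at the top of the climb? By bond order is meant the Wiberg bond order in the IAO basis, by charge the IAO charge, at B3LYP-D3(BJ)/def2-SVP. In the calculation the two carbons carry -0.30 e on C6 at the reactant end of the path and -0.01 e on C3. Next come -0.33 e on C6 at the transition state and 0.07 e on C3.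

How far apart are the two carbons at the top? The optimised structure has C3-C6 measuring 2.44 Å, and the finished ring has C3-C6 measuring 1.51 Å at the product end of the path. The saddle point shows C3-C6 with a bond order of 0.32 at the transition state, and C3-C6 has made 25% of its change in bond order. The chain around it shows C9-C4 with a bond order of 1.32, C4-C6 with a bond order of 1.53 and C3-N1 with a bond order of 1.94. Alongside these stands C9-N1 with a bond order of 1.38.

Where between the two ends does that put the saddle point? The transition state is early, and along the path the bonds change in one stage.

Now the height. Unless something else is named, an energy here is an electronic energy at ωB97X-D/def2-TZVP on geometries from B3LYP-D3(BJ)/def2-SVP in the gas phase and a barrier is counted from the minimum at the reactant end of the path. On that footing the step costs a barrier that comes to 11.9 kcal/mol in electronic energy above the minimum at the reactant end of the path at ωB97X-D/def2-TZVP//B3LYP-D3(BJ)/def2-SVP in the gas phase. Does a polar medium shift this? At B3LYP-D3(BJ)/def2-SVP, in electronic energy, the SMD (solvation model based on density) continuum model of acetonitrile in place of the gas phase moves the barrier, counted from the reactant at its lowest located minimum, by 0.7 kcal/mol: the two values count as about the same.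

And where does the step end? The ring closes with a -49.6 kcal/mol reaction energy in electronic energy between the minima at the two ends of the path at ωB97X-D/def2-TZVP//B3LYP-D3(BJ)/def2-SVP in the gas phase.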